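`C/[CH:8]=[S+:2]/[O-:1].FC(F)(F)[C:9]#[C:7]C(F)(F)F>>C[C@@H:8]1[S:2][O:1][C:7](C(F)(F)F)=[C:9]1C(F)(F)F`

`C1CCC(/[CH:8]=[S+:2]/[O-:1])C1.FC(F)(F)[C:9]#[C:7]C(F)(F)F>>FC(F)(F)[C:9]1=[C:7](C(F)(F)F)[O:1][S:2][C@H:8]1C1CCCC1`

The pair shown is made of two reactions of a single class: from left to right as drawn, a 1,3-dipolar cycloaddition of a sulfine (a thiocarbonyl oxide) to an alkyne each time.

Single change: the group on C8. The methyl member has a methyl group there, the cyclopentyl member a cyclopentyl ring, bound through one ring carbon.

Left-hand side, each member: two separate molecules. One is the sulfine, with C8 double-bonded to S2 and S2 bonded to O1, a formal plus charge on S2 and a formal minus charge on O1; C8 also carries one hydrogen. The other is the alkyne, the same molecule in both members: C9 triple-bonded to C7, with a trifluoromethyl group on each of these two carbons.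

Right-hand side, each member: one neutral molecule, a five-membered ring running C8, S2, O1, C7, C9 and back to C8. Two bonds stand here that the left-hand side lacks: C8-C9 and O1-C7. None is cut outright: C8-S2 drops to a single bond and C9-C7 drops to a double bond. The formal charges on S2 and O1 are gone, and C8 is drawn as a stereocentre.

Where the changed group sits: directly on C8 on both sides, and C8 is one of the atoms whose bonds change. On the left C8 is the carbon end of the sulfine; on the right it is the ring carbon between S2 and C9.

One definition serves both members: right-hand side less left-hand side, taken between the separate, relaxed molecules of the two sides; structures are not part of the comparison: reactants and products are those optimised at B3LYP-D3(BJ)/def2-SVP for both levels; neither the kind of energy nor the medium changes: each number is an electronic reaction energy in the gas phase; lower means more negative or less positive, and a lower member is named only where the two differ by more than 1.0 kcal/mol.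

The reaction energies at B3LYP-D3(BJ)/def2-SVP are -71.8 kcal/mol (the methyl member) and -74.4 kcal/mol (the cyclopentyl member); the cyclopentyl member's reaction energy is the lower of the two, by 2.6 kcal/mol.

For the reaction energy at B3LYP-D3(BJ)/def2-TZVP the calculation returns -51.1 kcal/mol for the methyl member and -52.1 kcal/mol for the cyclopentyl member; with a difference of 1.0 kcal/mol no lower member is named.

The cyclopentyl member's reaction energy less the methyl member's equals the energy of an exchange on paper, in which the cyclopentyl member's reaction runs forwards and the methyl member's backwards.

The step from B3LYP-D3(BJ)/def2-SVP to B3LYP-D3(BJ)/def2-TZVP changes the reaction energy of the methyl member by +20.7 kcal/mol and that of the cyclopentyl member by +22.3 kcal/mol; the difference between the two changes by 1.6 kcal/mol, from -2.6 kcal/mol to -1.0 kcal/mol.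

The count for this class covers 566 pairs built from 461 reactions: by size, reaction energies shift by 18.9 kcal/mol in the median and differences change by 0.6 kcal/mol; eight in ten differences change by no more than 1.3 kcal/mol; for the 435 pairs that can be ranked at B3LYP-D3(BJ)/def2-SVP, the ranking at B3LYP-D3(BJ)/def2-TZVP is the same in 389, reversed in none and too close to call in 46; this pair is part of that count.

Looking ahead to the next pair of this class, take the difference at B3LYP-D3(BJ)/def2-TZVP to be its value at B3LYP-D3(BJ)/def2-SVP: within 1.3 kcal/mol of that value eight times out of ten; the lower member stays the lower in 389 of 435 pairs that can be ranked; one reaction energy alone shifts by 18.9 kcal/mol in the median, at least double the 0.6 kcal/mol of a difference; agreement between the two settings is counted; the accuracy of either level is a separate matter.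

For this pair the rule is off by 1.6 kcal/mol, a miss outside the 1.3 kcal/mol that covers eight pairs in ten; the cyclopentyl member lies lower at B3LYP-D3(BJ)/def2-SVP, while at B3LYP-D3(BJ)/def2-TZVP no lower member can be named.

How often such an estimate holds was counted on some computed cases of the class; for further cases it may hold less often.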